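`CC(C)C(C)(C)[S@@H+:4][SiH2-:1]`

Start with what the drawing settles, and ask for nothing more yet. Sulfur S4 carries a formal positive charge and three substituents: the hydrogen H4, the silicon Si1, and a carbon that bears two methyl groups and an isopropyl group. Si1 carries two hydrogens of its own and a formal negative charge. The reaction as drawn is `CC(C)C(C)(C)[S@@H+:4][SiH2-:1]>>CC(C)C(C)(C)[S:4][SiH3:1]`.

As drawn, from left to right, this step is a shift of a hydrogen from sulfur to silicon in the Lewis adduct of a silylene with a single thiol molecule, the second half of the insertion into the S-H bond, computed in the gas phase.

What can be read from these structures alone? Si1-H4 forms and S4-H4 breaks. The formal charges on S4 and Si1 are gone from the product, and the carbon group on sulfur is drawn alike on both sides. What the drawing leaves open is every energy. How high is the saddle point between these two structures? How much of that figure belongs to the molecule, and how much to the level that produced it? A sceptic accepts no barrier until the level is named.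

The saddle point and the minima on both sides were optimised at B3LYP-D3(BJ)/def2-SVP, and each further level is a single point on those geometries. What follows is electronic energy at B3LYP-D3(BJ)/def2-SVP in the gas phase, with each barrier counted from the reactant at its lowest located minimum, wherever nothing else is named.

So, how high? The shift of H4 to Si1 has a barrier that comes to 17.8 kcal/mol above the reactant at its lowest located minimum, in electronic energy at B3LYP-D3(BJ)/def2-SVP in the gas phase. What does a second level give? There the step has a barrier that comes to 20.4 kcal/mol above the reactant at its lowest located minimum, in electronic energy at M06-2X/def2-TZVP//B3LYP-D3(BJ)/def2-SVP in the gas phase. A third level is still worth asking, and it assigns the step a barrier that comes to 18.6 kcal/mol above the reactant at its lowest located minimum, in electronic energy at PBE0-D3(BJ)/def2-TZVP//B3LYP-D3(BJ)/def2-SVP in the gas phase.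

What about the other end of the path? The calculation assigns the step a -41.9 kcal/mol reaction energy between the reactant and the product, each at its lowest located minimum, in electronic energy at B3LYP-D3(BJ)/def2-SVP in the gas phase. The second level brings a -43.8 kcal/mol reaction energy between the reactant and the product, each at its lowest located minimum, in electronic energy at M06-2X/def2-TZVP//B3LYP-D3(BJ)/def2-SVP in the gas phase. The third level brings a -42.6 kcal/mol reaction energy between the reactant and the product, each at its lowest located minimum, in electronic energy at PBE0-D3(BJ)/def2-TZVP//B3LYP-D3(BJ)/def2-SVP in the gas phase.

One question remains for the barrier: how far, and in which direction, does each single point stand from the level of the geometry? With B3LYP-D3(BJ)/def2-SVP as the reference, M06-2X/def2-TZVP//B3LYP-D3(BJ)/def2-SVP gives a barrier, counted from the reactant at its lowest located minimum, that is 2.6 kcal/mol higher, in electronic energy in the gas phase. For the remaining level, with B3LYP-D3(BJ)/def2-SVP as the reference, PBE0-D3(BJ)/def2-TZVP//B3LYP-D3(BJ)/def2-SVP moves the barrier, counted from the reactant at its lowest located minimum, by no more than 0.8 kcal/mol, in electronic energy in the gas phase: the two values count as about the same.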